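What can be read off before any calculation? The reaction as drawn is `FC(F)[C:7]#[N+:2][S-:6].C/[CH:5]=[N:9]/c1ccc([N+](=O)[O-])cc1>>C[C@H:5]1[C:7](C(F)F)=[N:2][S:6][N:9]1c1ccc([N+](=O)[O-])cc1`. C7 carries a difluoromethyl group and is triply bonded to N2, and N2 is bonded to S6, which bears the negative formal charge. C5 carries a methyl group and a hydrogen and is doubly bonded to N9, and N9 carries a phenyl ring with a nitro group para to it. Two bonds form, C7-C5 and S6-N9, and a five-membered ring closes through C5, C7, N2, S6 and N9. C5-N9 drops to a single bond, and C7-N2 is drawn triple on the left and double on the right. The step drawn here, read from left to right, is a 1,3-dipolar cycloaddition of a nitrile sulfide to an imine. This way round is one of two ways in which these two partners could add; calculation alone does not settle which way such partners take in an experiment.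

What remains open? How high does the saddle point between these two sides lie, and how much does that number differ from one level of theory to another? The saddle point and the minima on both sides were optimised at B3LYP-D3(BJ)/def2-SVP, and each remaining level is a single point on those geometries. Unless something else is named, an energy here is an electronic energy at B3LYP-D3(BJ)/def2-SVP in the gas phase and a barrier is counted from the separated molecules. Where, then, does the saddle point lie? The calculation finds a 5.4 kcal/mol barrier at B3LYP-D3(BJ)/def2-SVP in the gas phase, in electronic energy, above the separated molecules.

Can one level alone say what the barrier is? A sceptic asks for the single points, one functional after the other and one basis set after the other. The first gives an 11.8 kcal/mol barrier at M06-2X/6-31G(d)//B3LYP-D3(BJ)/def2-SVP in the gas phase, in electronic energy, above the separated molecules. The second brings a 12.9 kcal/mol barrier at M06-2X/6-311+G(d,p)//B3LYP-D3(BJ)/def2-SVP in the gas phase, in electronic energy, above the separated molecules. The third yields a 10.6 kcal/mol barrier at ωB97X-D/def2-SVP//B3LYP-D3(BJ)/def2-SVP in the gas phase, in electronic energy, above the separated molecules. The fourth arrives at a 15.0 kcal/mol barrier at ωB97X-D/def2-TZVP//B3LYP-D3(BJ)/def2-SVP in the gas phase, in electronic energy, above the separated molecules.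

What of the two ends of the path? How much energy separates the two molecules from the ring? The geometry's own level has a reaction energy of -36.1 kcal/mol at B3LYP-D3(BJ)/def2-SVP in the gas phase, in electronic energy, between the separate, relaxed molecules of the two sides. The first single point has a reaction energy of -38.7 kcal/mol at M06-2X/6-31G(d)//B3LYP-D3(BJ)/def2-SVP in the gas phase, in electronic energy, between the separate, relaxed molecules of the two sides. The second has a reaction energy of -37.6 kcal/mol at M06-2X/6-311+G(d,p)//B3LYP-D3(BJ)/def2-SVP in the gas phase, in electronic energy, between the separate, relaxed molecules of the two sides. The third has a reaction energy of -42.0 kcal/mol at ωB97X-D/def2-SVP//B3LYP-D3(BJ)/def2-SVP in the gas phase, in electronic energy, between the separate, relaxed molecules of the two sides. The fourth has a reaction energy of -38.9 kcal/mol at ωB97X-D/def2-TZVP//B3LYP-D3(BJ)/def2-SVP in the gas phase, in electronic energy, between the separate, relaxed molecules of the two sides.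

One question remains: how large is each barrier's difference from the geometry's own level, in the same order? First, set against B3LYP-D3(BJ)/def2-SVP, M06-2X/6-31G(d)//B3LYP-D3(BJ)/def2-SVP raises the barrier, counted from the separated molecules, by 6.4 kcal/mol; both barriers are in electronic energy in the gas phase. Next, set against B3LYP-D3(BJ)/def2-SVP, M06-2X/6-311+G(d,p)//B3LYP-D3(BJ)/def2-SVP raises the barrier, counted from the separated molecules, by 7.5 kcal/mol; both barriers are in electronic energy in the gas phase. Then, set against B3LYP-D3(BJ)/def2-SVP, ωB97X-D/def2-SVP//B3LYP-D3(BJ)/def2-SVP raises the barrier, counted from the separated molecules, by 5.2 kcal/mol; both barriers are in electronic energy in the gas phase. Finally, set against B3LYP-D3(BJ)/def2-SVP, ωB97X-D/def2-TZVP//B3LYP-D3(BJ)/def2-SVP raises the barrier, counted from the separated molecules, by 9.6 kcal/mol; both barriers are in electronic energy in the gas phase.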